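In the drawing `CN(C)C(=O)[C:5]#[N+:7][S-:6].CS[CH:3]=[CH2:9]>>CS[C@H:3]1[C:5](C(=O)N(C)C)=[N:7][S:6][CH2:9]1`, a dimethylamide group sits on the carbonyl carbon attached to C5, and a sulfur carrying a methyl group sits on C3. As drawn, from left to right, this step is a 1,3-dipolar cycloaddition of a nitrile sulfide to an alkene. The left side holds two molecules. One is the nitrile sulfide: C5 is triple-bonded to N7, N7 carries a formal positive charge, and S6, bonded to N7, carries a formal negative charge. The other is methyl vinyl sulfide, whose double bond joins C3, which carries one hydrogen and the sulfur, to C9, a methylene end. The right side holds one molecule, a five-membered ring of C3, C5, N7, S6 and C9, with no formal charges. Two bonds are new on the product side: C5-C3 forms and S6-C9 forms. No bond is gone outright. C3-C9 drops to a single bond, and C5-N7, drawn triple on the left, is a double bond on the right. C3 is a stereocentre in the product, drawn with one configuration and bearing hydrogen, the methyl-substituted sulfur, C5 and C9. C9 is a ring methylene bonded to S6. Reaction energies are differences between the separate, relaxed molecules of the two sides; electronic energies in the gas phase are used throughout; one set of geometries, optimised at B3LYP-D3(BJ)/def2-SVP, serves both levels. For this step the calculation gives a reaction energy of -47.4 kcal/mol at B3LYP-D3(BJ)/def2-SVP and of -43.1 kcal/mol at B3LYP-D3(BJ)/def2-TZVP: a shift of +4.3 kcal/mol. Within the class, over 792 counted steps, the median shift is +3.6 kcal/mol, with eight of ten between +2.7 kcal/mol and +4.7 kcal/mol; among those counted, this step lies inside that span. For a further step in this class, the class's rule gives that step's reaction energy at B3LYP-D3(BJ)/def2-TZVP as the one at B3LYP-D3(BJ)/def2-SVP plus 3.6 kcal/mol, usually to within 1.1 kcal/mol, that span's farthest reach from its median; the margin is on the shift between the two levels alone, not on how accurate either level is. On this step: -47.4 kcal/mol plus 3.6 kcal/mol gives -43.8 kcal/mol; the calculation at B3LYP-D3(BJ)/def2-TZVP has -43.1 kcal/mol; the difference, 0.7 kcal/mol, is inside the margin.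

How often such an estimate holds was counted on some computed cases of the class; for further cases it may hold less often.

For steps of this kind the more reliable ωB97M-V/def2-TZVP puts the reaction energy about 11 kcal/mol lower than B3LYP-D3(BJ)/def2-TZVP does, which would make it about -54 kcal/mol for this step.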